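`C/[C:3]([C:1](O)=[CH2:7])=[C:2](/C)N`

The bonds change within a ring of four atoms, C1, C3, C2 and C7. The reactant of the amino member is `C/[C:3]([C:1](O)=[CH2:7])=[C:2](/C)N`, a chain in which C7 is doubly bonded to C1, C1 is singly bonded to C3, and C3 is doubly bonded to C2. In the product `C[C:3]1=[C:1](O)[CH2:7][C:2]1(C)N` the ring is closed: C2-C7 forms, C1-C7 drops to a single bond, C1-C3 rises to a double bond, and C3-C2 drops to a single bond. The hydrogen member, `C/[CH:2]=[C:3](/C)[C:1](O)=[CH2:7]`, gives `C[CH:2]1[CH2:7][C:1](O)=[C:3]1C` by the same four changes. The two reactions differ in one group only, the one on C2, which is an amino group in one case and a hydrogen atom in the other. That group stands directly on an atom that gains a bond. What does this exchange do to the barrier? How long is the forming bond at each saddle point, and what charge sits on its two atoms? For the energies, the level is B3LYP-D3/TZVP in the gas phase and the energies are given in electronic energy, unless something else is named; a barrier is counted from the reactant as the data set optimised it on its own. The energies are the RGD1 data set's own, at B3LYP-D3/TZVP; the set assigned each saddle point to its reaction with a trained classifier and reports no path followed from any of them at a DFT level; bond orders and charges are ours, at B3LYP-D3(BJ)/def2-SVP on the data set's geometries. For the two barriers the calculation finds that from the hydrogen member to the amino member the barrier in electronic energy at B3LYP-D3/TZVP in the gas phase (above the reactant as the data set optimised it on its own) goes down by 10.9 kcal/mol, from 44.6 kcal/mol to 33.7 kcal/mol. The varied group stands on C2, and the bond to ask about is C2-C7. For its length, C2-C7 at the transition state of the hydrogen member, 2.21 Å, and that bond at the transition state of the amino member, 2.21 Å, are about the same. On the position of the saddle point between the two sides, the transition state is central in both members. The charges on the two atoms of the new bond come next; the charges are IAO charges and the bond orders are of Wiberg's kind, in the IAO basis, at B3LYP-D3(BJ)/def2-SVP on the data set's geometries. On the carbon that bears the varied group, the charge on C2 at the transition state of the amino member, 0.19 e, is more positive than that at the transition state of the hydrogen member, -0.06 e. On the methylene carbon at the opposite side of the new bond, the charge on C7 at the transition state of the hydrogen member, -0.36 e, is more positive than that at the transition state of the amino member, -0.45 e. For the product side, the computed result is that the reaction energy in electronic energy at B3LYP-D3/TZVP in the gas phase (between the molecules of the two sides, each as the data set optimised it on its own) for the hydrogen member, 7.6 kcal/mol, is lower than that for the amino member, 12.7 kcal/mol. Which charge at the transition state goes with the barrier in this pair? In this pair the lower barrier in electronic energy at B3LYP-D3/TZVP in the gas phase goes with the more negative charge on C7 at the transition state.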